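`O=[N+]([O-])c1ccc([C:5]#[N+:2][CH2-:8])cc1.c1cc([C:4]#[CH:7])co1`

A phenyl ring with a nitro group para to C5 stands on C5, and a furan ring stands on C4, in the reaction `O=[N+]([O-])c1ccc([C:5]#[N+:2][CH2-:8])cc1.c1cc([C:4]#[CH:7])co1>>O=[N+]([O-])c1ccc([C:5]2=[N:2][CH2:8][CH:7]=[C:4]2c2ccoc2)cc1`. The step drawn here, read from left to right, is a 1,3-dipolar cycloaddition of a nitrile ylide to an alkyne.

The nitrile ylide `[CH2-:8][N+:2]#[C:5]c1ccc([N+](=O)[O-])cc1` presents a chain of three reacting atoms: C5, N2 and C8. C5 carries the phenyl ring and is joined to N2 by a triple bond. N2 bears a formal positive charge and is also bonded to C8. C8 is a methylene end with two hydrogens and a formal negative charge. The nitro group is attached to the phenyl ring and to no reacting atom; its nitrogen and one of its oxygens carry formal charges of their own. The reacting atoms of the alkyne `[CH:7]#[C:4]c1ccoc1` are the two carbons of its triple bond, which stands at the end of the molecule. C4 is bonded to the furan ring at the ring carbon beta to the oxygen, and C7 carries one hydrogen. The furan ring has five ring atoms, four carbons and one oxygen, and none of them is a reacting atom.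

The two ends of the three-atom chain bond to the two alkyne carbons. C5-C4 forms between the two carbons that carry the rings, and C8-C7 forms between the methylene carbon and the alkyne carbon with the hydrogen. Two bonds form and none breaks. C4-C7 is a triple bond in the alkyne and a double bond in the product. The product `O=[N+]([O-])c1ccc([C:5]2=[N:2][CH2:8][CH:7]=[C:4]2c2ccoc2)cc1` holds a new five-membered ring made of C5, N2, C8, C7 and C4. In this ring C5 bears the phenyl ring and a double bond to N2, and C4 bears the furan ring. The formal charges at N2 and C8 are gone.

The geometries come from B3LYP-D3(BJ)/def2-SVP; the barriers, electronic energies in the gas phase, count from the separated molecules. 14.5 kcal/mol at B3LYP/def2-SVP, 3.2 kcal/mol at B3LYP-D3(BJ)/def2-SVP: this step's barrier moves by -11.3 kcal/mol between the two. Among the 50 steps of its class computed alike the median move is -6.4 kcal/mol; between -11.5 kcal/mol and -5.5 kcal/mol lie eight of ten: this step lies inside that span. A next step of this class computed alike: its barrier at B3LYP/def2-SVP plus the class's median, give or take 5.1 kcal/mol, is what to expect at B3LYP-D3(BJ)/def2-SVP: it held in eight of ten or more of these steps. For this step the sum is 8.1 kcal/mol and the barrier at B3LYP-D3(BJ)/def2-SVP 3.2 kcal/mol: 4.9 kcal/mol apart, within the allowance; with nothing added the two barriers lie 11.3 kcal/mol apart; this step is itself among the 50 steps counted.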